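I start with the drawing: `COC(=O)[N:2]=[N+:7]=[N-:5].C[C:8]#[C:9]CO>>COC(=O)[n:2]1[n:7][n:5][c:9](CO)[c:8]1C`. N2 carries the ester group. N5 is the far end of the azide, and N7 stands between the two. C8 bears a methyl group. C9 bears a hydroxymethyl group. N2-C8 forms. N5-C9 forms. The product holds a five-membered ring. As drawn, from left to right, this step is a 1,3-dipolar cycloaddition of an azide to an alkyne.

Now the barrier. The forecaster reasoned that the ester group would withdraw electron density from the azide. It reasoned that this should make the azide a better partner and trim the barrier. An internal alkyne should be a poorer partner than a terminal one, because both approaches would carry a substituent. That should push the barrier back up and roughly cancel the gain from the ester group. The forecaster concluded that the barrier would stay near that of the parent case. The forecaster expected the reaction to release energy, because two pi bonds would be traded for two sigma bonds. It reasoned that the new carbon-nitrogen bonds and the new ring would outweigh the loss of the alkyne triple bond.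

I need a convention before any energy: unless something else is named, barriers are counted from the separated molecules and given in electronic energy, in the gas phase, at ωB97M-V/def2-TZVP//B3LYP-D3(BJ)/def2-SVP. The calculation gives a 20.0 kcal/mol barrier at ωB97M-V/def2-TZVP//B3LYP-D3(BJ)/def2-SVP in the gas phase, in electronic energy, above the separated molecules. The blind forecast of 25.0 kcal/mol for the barrier in electronic energy above the separated molecules at ωB97M-V/def2-TZVP//B3LYP-D3(BJ)/def2-SVP in the gas phase was 5.0 kcal/mol too high.

Now I go through the kinds of energy. Zero-point energy is the vibrational energy that a molecule keeps even at absolute zero. I include it and get a 20.8 kcal/mol barrier at ωB97M-V/def2-TZVP//B3LYP-D3(BJ)/def2-SVP in the gas phase, in electronic energy with zero-point energy, above the separated molecules. Enthalpy comes next, and I get a 20.4 kcal/mol barrier at ωB97M-V/def2-TZVP//B3LYP-D3(BJ)/def2-SVP in the gas phase, in enthalpy, above the separated molecules. Then comes free energy, and I read a 33.3 kcal/mol barrier at ωB97M-V/def2-TZVP//B3LYP-D3(BJ)/def2-SVP in the gas phase, in free energy (harmonic, 1 atm), above the separated molecules. I treat the low modes and arrive at a 34.0 kcal/mol barrier at ωB97M-V/def2-TZVP//B3LYP-D3(BJ)/def2-SVP in the gas phase, in free energy (low modes after Grimme, 1 atm), above the separated molecules. I switch the standard state on the harmonic value and land on a 31.5 kcal/mol barrier at ωB97M-V/def2-TZVP//B3LYP-D3(BJ)/def2-SVP in the gas phase, in free energy (harmonic, 1 M), above the separated molecules. I keep the low-mode treatment on that state and land on a 32.2 kcal/mol barrier at ωB97M-V/def2-TZVP//B3LYP-D3(BJ)/def2-SVP in the gas phase, in free energy (low modes after Grimme, 1 M), above the separated molecules.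

Last, I follow the step to its product. I note a reaction energy of -58.0 kcal/mol at B3LYP-D3(BJ)/def2-SVP in the gas phase, in electronic energy, between the minima at the two ends of the path. I then take a reaction energy of -61.5 kcal/mol at ωB97M-V/def2-TZVP//B3LYP-D3(BJ)/def2-SVP in the gas phase, in electronic energy, between the minima at the two ends of the path. I also take a reaction energy of -67.3 kcal/mol at ωB97M-V/def2-TZVP//B3LYP-D3(BJ)/def2-SVP in the gas phase, in electronic energy, between the separate, relaxed molecules of the two sides. The blind forecast of -62.0 kcal/mol for the reaction energy in electronic energy between the separate, relaxed molecules of the two sides at ωB97M-V/def2-TZVP//B3LYP-D3(BJ)/def2-SVP in the gas phase was 5.3 kcal/mol too high.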